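`C=C[CH2:4][CH2:5][O:1][C:2](C)=[O:9]>>C=C[CH:4]=[CH2:5].C[C:2](=[O:1])[OH:9]`

`C[C:2](=[O:9])[O:1][CH2:5][CH2:4]CCl>>C[C:2]([OH:9])=[O:1].ClC[CH:4]=[CH2:5]`

Read from left to right, both reactions drawn here are of one class: each is an ester pyrolysis (syn elimination of an acid from a carboxylic or carbonic ester).

The single change between the two structures lies on C4: the but-3-enyl member carries a vinyl group there, and the 3-chloropropyl member carries a chloromethyl group. Each molecule is an acetate ester, in which O1 joins the acetyl carbon C2 to the methylene carbon C5. C5 is bonded to a second methylene carbon, C4, which bears H4, and O9 is the carbonyl oxygen on C2. The same bonds change in both members: H4-O9 forms, H4-C4 breaks and C5-O1 breaks. C4-C5 rises to a double bond, O1-C2 rises to a double bond, and C2-O9 drops to a single bond. The changed group stands directly on C4, an atom whose bond to H4 is lost, and next to C5 stands C4 itself. Both members give acetic acid; the second product is butadiene from the but-3-enyl member and allyl chloride from the 3-chloropropyl member.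

For either member a barrier is the height above the reactant at its lowest located minimum; which barrier is the lower is said only for gaps over 1.0 kcal/mol; one set of geometries, from B3LYP-D3(BJ)/def2-SVP, serves both kinds of energy, and the harmonic frequencies come from there too; all barriers here come from one level, B3LYP-D3(BJ)/def2-SVP, in the gas phase; for the free energies every molecule counts as an ideal gas at 1 atm and 298.15 K.

In electronic energy one finds a barrier of 45.3 kcal/mol for the but-3-enyl member and of 48.5 kcal/mol for the 3-chloropropyl member: the two lie 3.2 kcal/mol apart, and the but-3-enyl member has the lower barrier.

In free energy, the but-3-enyl member has a barrier of 40.2 kcal/mol and the 3-chloropropyl member one of 43.1 kcal/mol, a gap of 2.9 kcal/mol with the but-3-enyl member as the lower.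

With the change of the kind of energy the but-3-enyl member's barrier moves by -5.1 kcal/mol and the 3-chloropropyl member's by -5.4 kcal/mol; the 3-chloropropyl member's barrier less the but-3-enyl member's makes a gap of +3.2 kcal/mol before the change and of +2.9 kcal/mol after, a move of 0.3 kcal/mol.

Among 195 counted pairs that 216 reactions of the class form, a barrier's move has a median size of 4.7 kcal/mol, a gap's move one of 0.5 kcal/mol, and eight of ten gaps move by no more than 1.1 kcal/mol; the order that is called in electronic energy, in 136 pairs, stands in free energy in 125, is turned round in none and is too close to call in 11; this pair is among those counted.

Where a further pair of the class comes in, the gap in free energy is estimated as the gap in electronic energy, plus or minus 1.1 kcal/mol in eight cases of ten; a barrier by itself moves by 4.7 kcal/mol in the median, at least twice as far as a gap (0.5 kcal/mol); none of these numbers says how accurate the harmonic treatment is.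

Here the gap moves by 0.3 kcal/mol, which is within the allowance of 1.1 kcal/mol; and the order stands: the lower barrier is the but-3-enyl member's in electronic energy and in free energy.

How often such an estimate holds was counted on some computed cases of the class; for further cases it may hold less often.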